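Two bonds have to be made in `C/[N:1]=[N+:9](\C)[N-:7]c1ccccc1Cl.[CH:6]#[CH:4]>>C[N:1]1[N:9](C)[N:7](c2ccccc2Cl)[CH:4]=[CH:6]1`: N1-C6 and N7-C4. None has to be broken outright: every atom of the two reactants stays in the one product molecule.

The three nitrogens of `C/[N:1]=[N+:9](\C)[N-:7]c1ccccc1Cl` form an open chain. N1, at one end, carries a methyl group and is drawn with a double bond to N9. N9, the central atom, carries the second methyl group and the formal positive charge. N7, at the other end, carries the formal negative charge and a phenyl ring with chlorine on the carbon next to the point of attachment. The other reactant, `[CH:6]#[CH:4]`, has C6 and C4 as its only heavy atoms, joined by a triple bond, and each of them carries one hydrogen.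

The product `C[N:1]1[N:9](C)[N:7](c2ccccc2Cl)[CH:4]=[CH:6]1` joins N1 to C6 and N7 to C4. It is drawn as a ring of five atoms that holds no formal charge. N1-N9 drops to a single bond in that drawing, and C6-C4 is left as a double bond. N9-N7 is drawn single on both sides. The two methyl groups and the chlorine-bearing ring stay on the nitrogens that carry them in the reactant.

As drawn, from left to right, this step is a 1,3-dipolar cycloaddition of an azimine to an alkyne.

What the drawing leaves open is the height of the path between these structures and the place of its transition state. Throughout, energies are given in electronic energy at B3LYP-D3(BJ)/def2-SVP in the gas phase, unless something else is named, and a barrier is counted from the complex of the two partners. Bond orders are Wiberg bond orders in the IAO basis.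

The new bonds are the ones to watch: how far apart do N1 and C6 stand on the climb, and N7 and C4? 25% into the stretch of the path in which the bonds change, the electronic energy at B3LYP-D3(BJ)/def2-SVP in the gas phase stands at 13.6 kcal/mol above the complex of the two partners; N1-C6 is 2.32 Å long (bond order 0.16), N7-C4 is 2.39 Å long (0.15).

Where does the transition state lie? The transition state lies at 45% of the stretch of the path in which the bonds change. Judged by how far the bond changes have come, the transition state is early. The path has a single stage.

How high does the transition state stand above the complex? For this step the calculation gives a barrier of 16.9 kcal/mol in electronic energy above the complex of the two partners at B3LYP-D3(BJ)/def2-SVP in the gas phase; beside it stands a barrier of 20.6 kcal/mol in electronic energy above the complex of the two partners at ωB97M-V/def2-TZVP//B3LYP-D3(BJ)/def2-SVP in the gas phase.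

The last stretch concerns the same four atoms, N1, C6, N7 and C4. How long are N1-C6 and N7-C4 on the far side of the barrier? 99% into the stretch of the path in which the bonds change, the electronic energy at B3LYP-D3(BJ)/def2-SVP in the gas phase stands at 30.9 kcal/mol below the complex of the two partners; N1-C6 is 1.43 Å long (bond order 1.08), N7-C4 is 1.60 Å long (0.95). The point at 99% of that stretch is not the path's end: its energy stands 14.2 kcal/mol above the minimum at the product end of the path. The calculation finds a reaction energy in electronic energy between the minima at the two ends of the path at B3LYP-D3(BJ)/def2-SVP in the gas phase that comes to -45.1 kcal/mol.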